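`COc1cccc([C@@:6]2(C)[CH:5]=[CH:2][CH2:4][S:3]2(=O)=O)c1>>COc1cccc(/[C:6](C)=[CH:5]/[CH:2]=[CH2:4])c1.O=[S:3]=O`

`CC(C)C[C@@:6]1(C)[CH:5]=[CH:2][CH2:4][S:3]1(=O)=O>>CC(C)C/[C:6](C)=[CH:5]/[CH:2]=[CH2:4].O=[S:3]=O`

The pair shown is made of two reactions of a single class: from left to right as drawn, a cheletropic loss of sulfur dioxide from a 3-sulfolene to a diene each time.

Both reactions share one core: a five-membered ring of four carbons and one sulfur, with two oxygens on the sulfur and one carbon-carbon double bond in the ring. That ring compound stands alone on the left-hand side of the 3-methoxyphenyl member and of the isobutyl member. The right-hand side of each holds two separate molecules, an open-chain diene and sulfur dioxide. S3 and its two oxygens make up the sulfur dioxide, and C6, C5, C2 and C4 make up the four-carbon backbone of the diene.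

The bond changes are the same in both members. C6-S3 and C4-S3 are lost, and the ring is open. C6-C5 rises to a double bond, C2-C4 rises to a double bond, and C5-C2 drops to a single bond.

The one group that changes is the second substituent on C6, beside the methyl group. In the 3-methoxyphenyl member it is a benzene ring bound through one of its carbons, with the methoxy group further off at the meta position. In the isobutyl member it is a branched four-carbon chain bound through its methylene carbon. Either group sits directly on an atom whose bonds change. On the left-hand side, that atom C6 is bonded to S3; on the right-hand side, it is the end of the diene that is double-bonded to C5.

For both members the reaction energy is taken between the separate, relaxed molecules of the two sides, right-hand side less left-hand side; the structures of reactants and products were optimised once, at B3LYP-D3(BJ)/def2-SVP, and their harmonic frequencies come from that level too; neither the level nor the medium changes: each number is a reaction energy at B3LYP-D3(BJ)/def2-SVP in the gas phase; reaction energies are ranked with their signs, the more negative being the lower, and not ranked at 1.0 kcal/mol or less apart; in the free energies the temperature is 298.15 K and each molecule is an ideal gas at 1 atm; one molecule ends as two in both reactions: translation and rotation are gained at the cost of vibration, a gain of entropy that the free energy counts and the electronic energy does not.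

In electronic energy the 3-methoxyphenyl member shows a reaction energy of 6.9 kcal/mol, the isobutyl member one of 9.6 kcal/mol; the two differ by 2.7 kcal/mol, with the 3-methoxyphenyl member the lower.

Taken in free energy, the reaction energy is -10.4 kcal/mol in the 3-methoxyphenyl member's case and -8.9 kcal/mol in the isobutyl member's, so that the 3-methoxyphenyl member lies 1.5 kcal/mol lower.

Subtracting the 3-methoxyphenyl member's reaction energy from the isobutyl member's gives the energy of a formal exchange: the isobutyl member's reaction forwards, the 3-methoxyphenyl member's backwards.

As the kind of energy changes, the 3-methoxyphenyl member's reaction energy shifts by -17.3 kcal/mol, the isobutyl member's by -18.5 kcal/mol; the difference reads +2.7 kcal/mol in electronic energy and +1.5 kcal/mol in free energy and so changes by 1.2 kcal/mol.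

From 285 reactions of this class 365 pairs were formed and counted: the median sizes are 16.4 kcal/mol for the shift of a reaction energy and 0.4 kcal/mol for the change of a difference; in eight pairs out of ten the change stays at 0.8 kcal/mol or less; of 269 pairs with a lower member in electronic energy, that member is still the lower in free energy in 248, the other one in none, and the call is too close in 21; this pair is part of that count.

In the case of one more pair from this class, the difference in electronic energy is kept as the estimate in free energy, with 0.8 kcal/mol either way covering eight cases out of ten; in 248 of the 269 ranked pairs the lower member stays the same; the 0.4 kcal/mol of a difference compares with 16.4 kcal/mol for a reaction energy on its own: at least double; whether the harmonic treatment is right in itself, these counts do not say.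

The rule, applied to this pair, misses by 1.2 kcal/mol, outside the 0.8 kcal/mol allowed; and the 3-methoxyphenyl member keeps the lower reaction energy from electronic energy to free energy.

How often such an estimate holds was counted on some computed cases of the class; for further cases it may hold less often.

B3LYP-D3(BJ)/def2-SVP puts the electronic reaction energies too low: on the same geometries ωB97M-V/def2-TZVP gives +14.8 kcal/mol for the 3-methoxyphenyl member and +15.9 kcal/mol for the isobutyl member. In free energy, by the same corrections as above, they become -2.5 kcal/mol for the 3-methoxyphenyl member and -2.6 kcal/mol for the isobutyl member, so there the two reaction energies are too close to rank.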